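In `C=C/[CH:2]=[N+:3](/C)[O-:5]`, C2 carries a vinyl group and a hydrogen and stands double-bonded to N3. N3 bears a methyl group and the formal positive charge, and O5, attached to N3, bears the formal negative charge. In `C/[N:4]=[CH:6]/CC(F)F`, N4 bears a methyl group and stands double-bonded to C6, and C6 carries a hydrogen and a difluoroethyl group. The two fluorine atoms stand at the end of that chain, with a methylene group between them and C6.

The whole step is drawn as `C=C/[CH:2]=[N+:3](/C)[O-:5].C/[N:4]=[CH:6]/CC(F)F>>C=C[C@H:2]1[N:3](C)[O:5][C@H:6](CC(F)F)[N:4]1C`. The step drawn here, read from left to right, is a 1,3-dipolar cycloaddition of a nitrone to an imine. C2 and O5 belong to the nitrone, N4 and C6 to the imine, and each new bond links one atom of each. Two bonds form, C2-N4 and O5-C6. C2-N3 drops to a single bond, and N4-C6 drops to a single bond. The product carries a five-membered ring of C2, N3, O5, C6 and N4, with the vinyl group on C2 and the difluoroethyl group on C6, and N3 and N4 each keep their methyl group. The formal charges of N3 and O5 are gone in the product, and C2 and C6 are drawn as stereocentres.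

Two conventions apply to the numbers along the path. Throughout, unless the sentence names something else, read every energy as electronic energy at B3LYP-D3(BJ)/def2-SVP in the gas phase and every barrier as measured from the complex of the two partners. In the same way, charges are IAO charges and bond orders are Wiberg bond orders in the IAO basis. The path has a single stage. The atoms to watch are C2 with N4, and O5 with C6. 2% of the way along the stretch of the path in which the bonds change, the electronic energy at B3LYP-D3(BJ)/def2-SVP in the gas phase lies 9.3 kcal/mol above the complex of the two partners; C2-N4 measures 2.77 Å (bond order 0.03), O5-C6 measures 2.45 Å (0.07).

Where does the transition state lie? The transition state comes at 58% of the stretch of the path in which the bonds change. How far have the two forming bonds come there? Early or late is judged here by the bond orders: on average the two forming bonds have come 46% of their way at the transition state (early under 40%, late over 60%), which makes it central; the place on the way, in per cent of the stretch, is a second measure. How high is the barrier? The calculation finds a barrier of 26.6 kcal/mol in electronic energy above the complex of the two partners at B3LYP-D3(BJ)/def2-SVP in the gas phase. Beside it stands a barrier of 27.0 kcal/mol in electronic energy above the complex of the two partners at ωB97M-V/def2-TZVP//B3LYP-D3(BJ)/def2-SVP in the gas phase. At the saddle point, the atoms to read are once again C2 with N4, and O5 with C6. 58% of the way along the stretch of the path in which the bonds change, the electronic energy at B3LYP-D3(BJ)/def2-SVP in the gas phase lies 26.6 kcal/mol above the complex of the two partners; C2-N4 measures 2.12 Å (bond order 0.37), O5-C6 measures 1.87 Å (0.50). At 58% of that stretch the path is not yet at its end: the energy there lies 31.5 kcal/mol above the minimum at the product end of the path. The step as a whole has a -4.9 kcal/mol reaction energy in electronic energy between the minima at the two ends of the path at B3LYP-D3(BJ)/def2-SVP in the gas phase.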